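Look at the two molecules before anything else. The first partner is `[H]/N=[CH:5]\[CH:4]=O`: C5 carries the imine nitrogen by a double bond, C4 carries the aldehyde oxygen by a double bond, and the two carbons are joined to each other by a single bond. The second partner is `C/[CH:9]=[CH:1]/C`, an alkene whose carbons C1 and C9 each bear one methyl group and one hydrogen. The product is `[H]/N=[CH:5]\[CH:9](C)[CH:1](C)[CH:4]=O`. What has to happen? C1-C4 forms, C9-C5 forms, and C4-C5 breaks, so the alkene ends up spliced between the two carbons that were neighbours. The carbon-nitrogen and carbon-oxygen double bonds are drawn the same on both sides. At the transition state the reacting atoms C1, C4, C5 and C9 make a ring of four atoms.

What would you expect from the drawings alone? A forecaster who saw only the structures reasoned that C1 and C9 are equivalent ends of a symmetric alkene. The forecaster argued that the difference sits on the other partner, since oxygen should pull harder than nitrogen and C4 should therefore attract the alkene more strongly than C5. It reasoned that C1 would reach for C4 at the start, and that C9 would be captured by C5 only afterwards. The forecaster pictured a single transition state, yet it expected the path to run in two stages. The forecaster judged that the transition state would be central. It also expected a costly step, because a bond between two trigonal carbons would have to be cleaved in a four-electron reorganisation that should be uncomfortable in one motion.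

Now walk along the path with me. Two conventions are needed: by bond order is meant the Wiberg bond order in the IAO basis, by charge the IAO charge, and barriers are counted from the complex of the two partners; unless something else is named they are given in electronic energy, in the gas phase, at B3LYP-D3(BJ)/def2-SVP.

Where do the four ring atoms stand at the reactant end of the stretch? Keep your eye on the two contacts between the partners and on the single bond inside the first one: 1% into the stretch of the path in which the bonds change, the electronic energy at B3LYP-D3(BJ)/def2-SVP in the gas phase stands at 16.8 kcal/mol above the complex of the two partners; C1-C4 is 2.28 Å long (bond order 0.12), C9-C5 is 2.55 Å long (0.03), C4-C5 is 1.51 Å long (0.96).

How high does the path go? The top of the profile is a barrier in electronic energy above the complex of the two partners at B3LYP-D3(BJ)/def2-SVP in the gas phase that comes to 54.1 kcal/mol. A single-point energy on the same geometries yields a barrier in electronic energy above the complex of the two partners at ωB97M-V/def2-TZVP//B3LYP-D3(BJ)/def2-SVP in the gas phase that comes to 55.4 kcal/mol. As to that height, the blind forecast of 52.0 kcal/mol for the barrier in electronic energy above the complex of the two partners at B3LYP-D3(BJ)/def2-SVP in the gas phase lies 2.1 kcal/mol under the calculated value.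

Where on the stretch does this top sit? The transition state lies at 46% of the stretch of the path in which the bonds change. On its position, the blind forecast that the transition state would be central holds: judged by how far the bond changes have come, the transition state is central.

Do the bonds change one after the other? You can follow each bond by the place where its change is halfway done: C1-C4 reaches half of its change at 35% of the stretch of the path in which the bonds change, while C9-C5 reaches half of its change at 62% of that stretch. Concerning the sequence, the blind forecast that C1-C4 would change before C9-C5 along the path holds: along the path C1-C4 changes before C9-C5. The breaking bond has its own mark too: C4-C5 reaches half of its change at 50% of the stretch of the path in which the bonds change.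

And the number of stages? The blind forecast that the path would run in two stages does not hold: the path runs in one stage.

Finally, go past the top toward the product and look at the same three distances once again, the old single bond above all: 76% into the stretch of the path in which the bonds change, the electronic energy at B3LYP-D3(BJ)/def2-SVP in the gas phase stands at 30.7 kcal/mol above the complex of the two partners; C1-C4 is 1.52 Å long (bond order 0.93), C9-C5 is 1.98 Å long (0.69), C4-C5 is 2.18 Å long (0.13).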